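Exam question: trace the path of `C[N:1](C)C.C[N+:8](C)(C)[CH3:6]>>C[N+:1](C)(C)[CH3:6].C[N:8](C)C` from the reactant end to the product end, locate its transition state and give its barrier.

One bond has to be made, N1-C6, and one has to be broken, C6-N8. The atom that changes partner is C6, a methyl carbon. On the left it is bonded to N8 in the cation `C[N+:8](C)(C)[CH3:6]`, where N8 carries four methyl groups and the formal positive charge. Its partner is the neutral amine `C[N:1](C)C`, where N1 carries three methyl groups and no formal charge. On the right, C6 is bonded to N1 in `C[N+:1](C)(C)[CH3:6]`, so N1 carries four methyl groups and the formal positive charge, and N8 stands in `C[N:8](C)C` with three methyl groups and no formal charge. Apart from the labels, the two species on the right are the two species on the left: `C[N+](C)(C)C` is `C[N+](C)(C)C` and `CN(C)C` is `CN(C)C`. The bonds N1-C6 and C6-N8 are the ones that change; every other bond stays as drawn. As drawn, from left to right, this step is a bimolecular transfer of an alkyl group from an onium salt to an amine.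

The labelled atoms N1, C6 and N8 are the ones to follow along the path. To read that path in energies and bond orders, two conventions come in. Here the level is B3LYP-D3(BJ)/ma-def2-SVP (with p functions on hydrogen) in a conductor-like polarizable continuum model of acetonitrile, energies are told in electronic energy and a barrier is measured from the complex of the two partners, save where something else is named; the geometries were optimised in that medium too. The bond orders are of Wiberg's kind, in the IAO basis and the charges are IAO charges. The path has a single stage.

The atom to look at is C6, with its distance to N1 and its distance to N8. In the calculation, at 4% of the stretch of the path in which the bonds change, the electronic energy at B3LYP-D3(BJ)/ma-def2-SVP (with p functions on hydrogen) in a conductor-like polarizable continuum model of acetonitrile is 6.3 kcal/mol above the complex of the two partners, with N1-C6 at 2.43 Å (bond order 0.06), C6-N8 at 1.57 Å (0.87).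

Where does the transition state lie? The transition state is reached at 50% of the stretch of the path in which the bonds change. And how far have the two bond changes come at that point? Judged by how far the bond changes have come at the transition state, 50% on average (under 40% early, over 60% late), the transition state is central; the per cent of the stretch says where it lies on the way, which is another measure. How high does the transition state stand? The calculation puts the climb at a barrier of 22.4 kcal/mol at B3LYP-D3(BJ)/ma-def2-SVP (with p functions on hydrogen) in a conductor-like polarizable continuum model of acetonitrile, in electronic energy, above the complex of the two partners. Beside it stands a barrier of 26.5 kcal/mol at ωB97M-V/def2-TZVP//B3LYP-D3(BJ)/ma-def2-SVP (with p functions on hydrogen) in a conductor-like polarizable continuum model of acetonitrile, in electronic energy, above the complex of the two partners.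

Beyond the transition state, N1 and N8 are the atoms to look at again, each with its bond to C6. On the computed path, at 77% of the stretch of the path in which the bonds change, the electronic energy at B3LYP-D3(BJ)/ma-def2-SVP (with p functions on hydrogen) in a conductor-like polarizable continuum model of acetonitrile is 14.9 kcal/mol above the complex of the two partners, with N1-C6 at 1.75 Å (bond order 0.73), C6-N8 at 2.25 Å (0.16). From the point at 77% of that stretch the energy has 14.9 kcal/mol yet to fall to the minimum at the product end of the path. The calculation finds a reaction energy of 0.0 kcal/mol at B3LYP-D3(BJ)/ma-def2-SVP (with p functions on hydrogen) in a conductor-like polarizable continuum model of acetonitrile, in electronic energy, between the minima at the two ends of the path.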